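Start with the bonds that have to be made and broken in this step, `c1coc(C2(c3ccco3)C[C:8](=[O+:4][O-:2])C2)c1>>c1coc(C2(c3ccco3)C[C:8]3(C2)[O:2][O:4]3)c1`. One bond has to be made: C8-O2 forms. Nothing in the drawing comes apart, yet C8-O4, drawn double on the left, drops to a single bond. O4 stays on C8 and O2 stays on O4 on both sides of the arrow.

Now read the atoms with me. The molecule on the left is built on a four-membered carbon ring. C8 is one of its members, with a methylene group on either side, and the ring carbon across from C8 carries two furan rings. C8 is also bonded to O4, which bears the formal positive charge, and O4 is bonded to O2, which bears the formal negative charge and has no other bond. Now look to the right of the arrow. The formal charges are gone, and a three-membered ring of one carbon and two oxygens has appeared. C8 belongs to this ring and to the carbon ring at once, and you can check that the furan rings are drawn alike on both sides.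

The step drawn here, read from left to right, is a closure of a carbonyl oxide to a dioxirane.

Now we turn from the drawing to the calculation. What follows is electronic energy at B3LYP-D3(BJ)/def2-SVP in the gas phase, with each barrier counted from the minimum at the reactant end of the path, wherever nothing else is named. By bond order is meant the Wiberg bond order in the IAO basis. The drawing gives you the two ends, and it leaves open the height of the climb and the place of the transition state.

So, how high is the climb? This step has to pass a 20.1 kcal/mol barrier in electronic energy above the minimum at the reactant end of the path at B3LYP-D3(BJ)/def2-SVP in the gas phase. Beside it stands a 17.3 kcal/mol barrier in electronic energy above the minimum at the reactant end of the path at ωB97M-V/def2-TZVP//B3LYP-D3(BJ)/def2-SVP in the gas phase. As for the form of the profile, the path has a single stage.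

And where does the transition state lie? 7% of the stretch of the path in which the bonds change lies before the transition state. Judged by how far the bond change has come at the transition state, 12% (under 40% early, over 60% late), the transition state is early; the per cent of the stretch says where it lies on the way, which is another measure.

Now take the atoms C8 and O2, the pair that has to end up bonded. Here the point at 24% of the stretch of the path in which the bonds change has an electronic energy at B3LYP-D3(BJ)/def2-SVP in the gas phase of 18.7 kcal/mol above the minimum at the reactant end of the path, with 1.88 Å for C8-O2 (bond order 0.50).

Stay with C8-O2 and move on along the stretch: the point at 97% of that stretch has an energy of -8.2 kcal/mol, with 1.46 Å for C8-O2 (bond order 0.90).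

The point at 97% of that stretch is not the path's end: its energy stands 13.3 kcal/mol above the minimum at the product end of the path. For the whole step you have a reaction energy that comes to -21.5 kcal/mol in electronic energy between the minima at the two ends of the path at B3LYP-D3(BJ)/def2-SVP in the gas phase.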